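Right, I read the drawing. The reaction is `C/[N+:4]([O-:1])=[CH:3]/c1ccccc1Cl.C/[CH:5]=[CH:7]/C=O>>C[N:4]1[O:1][C@H:5](C)[C@@H:7](C=O)[C@@H:3]1c1ccccc1Cl`. Take the left-hand molecule. N4 carries a methyl group and the formal positive charge. O1 sits on N4 and carries the formal negative charge. C3 is doubly bonded to N4, and it carries one hydrogen and a benzene ring with a chlorine on the ring carbon next to the point of attachment. Now the right-hand molecule. C5 and C7 share the double bond. C5 carries a methyl group and one hydrogen. C7 carries one hydrogen and the formyl group.

As drawn, from left to right, this step is a 1,3-dipolar cycloaddition of a nitrone to an alkene.

Now the bookkeeping. Two bonds form: C3-C7 and O1-C5. C3-N4 drops to a single bond. C7-C5 drops to a single bond. C3 ends up bonded to N4, to C7 and to the chlorophenyl ring. O1 ends up bonded to N4 and to C5. The drawn product has a ring of five atoms: O1, N4, C3, C7 and C5. The methyl group stays on N4, the chlorophenyl ring stays on C3, the formyl group stays on C7, and the other methyl group stays on C5. So the chlorophenyl ring and the formyl group stand on neighbouring ring atoms. The product as drawn has three stereocentres: C3, C7 and C5. The transition state on this path is endo, with the formyl group s-cis to the reacting C5-C7 double bond.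

The drawing ends there. It gives me neither an energy nor the position of the saddle point. So I fix my terms. Unless something else is named, an energy here is an electronic energy at B3LYP-D3(BJ)/def2-SVP in the gas phase and a barrier is counted from the complex of the two partners. Bond orders are Wiberg bond orders in the IAO basis and charges are IAO charges.

I look at C3 and C7, and at O1 and C5. The point at 26% of the stretch of the path in which the bonds change has an electronic energy at B3LYP-D3(BJ)/def2-SVP in the gas phase of 9.1 kcal/mol above the complex of the two partners, with 2.58 Å for C3-C7 (bond order 0.10), 2.15 Å for O1-C5 (0.21).

Where does the transition state lie? The transition state lies at 53% of the stretch of the path in which the bonds change.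

How high is the climb? The calculation gives a 14.4 kcal/mol barrier at B3LYP-D3(BJ)/def2-SVP in the gas phase, in electronic energy, above the complex of the two partners. Beside it stands a 14.9 kcal/mol barrier at ωB97M-V/def2-TZVP//B3LYP-D3(BJ)/def2-SVP in the gas phase, in electronic energy, above the complex of the two partners.

How far have the bond changes come there? Judged by how far the bond changes have come at the transition state, 44% on average (under 40% early, over 60% late), the transition state is central; the per cent of the stretch says where it lies on the way, which is another measure. Along the path the bonds change in one stage.

Then I return to C3 and C7, and to O1 and C5. The point at 98% of the stretch of the path in which the bonds change has an electronic energy at B3LYP-D3(BJ)/def2-SVP in the gas phase of 5.1 kcal/mol below the complex of the two partners, with 1.71 Å for C3-C7 (bond order 0.84), 1.47 Å for O1-C5 (0.89).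

At 98% of that stretch the path is not yet at its end: the energy there lies 6.1 kcal/mol above the minimum at the product end of the path. The calculation has a -11.2 kcal/mol reaction energy at B3LYP-D3(BJ)/def2-SVP in the gas phase, in electronic energy, between the minima at the two ends of the path. With the geometries unchanged, a better level, ωB97M-V/def2-TZVP, gives this step a reaction energy of -21.6 kcal/mol.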